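Study notes on one step. The forecaster could see the structures, the bonds that change, the level and the medium. Every computed number stayed hidden from it.

The step on the page is `[BH3-:7][NH3+:5].C/[N:8]=[CH:6]/c1ccoc1>>[BH2:7][NH2:5].C[NH:8][CH2:6]c1ccoc1`. As drawn, from left to right, this step is a transfer of two hydrogens from an amine borane to an imine. Partner A is `[BH3-:7][NH3+:5]`, which bears H5, N5, B7 and H7, and partner B is `C/[N:8]=[CH:6]/c1ccoc1`, which bears C6 and N8.

Reading the drawing: partner A has N5 bound to B7, with H5 on N5 and H7 on B7. Partner B has a methyl group on N8 and a furan ring on C6, and C6-N8 is drawn as a double bond. H5 leaves N5 for N8, and H7 leaves B7 for C6. Two bonds form and two break, and C6-N8 drops to a single bond.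

Now the forecaster's line of thought. The forecaster reasoned that the hydrogen on boron would be hydridic and the hydrogen on nitrogen protic. The forecaster pictured the imine carbon as positive and the imine nitrogen as negative, with the two transfers reinforcing each other. The forecaster reasoned that a gas-phase hydride transfer to a neutral imine would need a costly reorganization of the boron-hydrogen bond. The forecaster concluded that this cost should set the barrier above the complex. B7-H7 should stretch noticeably, since hydride transfer to carbon was expected to be the more advanced coordinate. H5-N5 should stretch less, since the proton was expected to stay close to its donor until the hydride had largely moved. The forecaster judged the transition state to be central overall.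

Now the calculation. The saddle point has a single imaginary frequency of 1230i cm-1, and the path runs in one stage.

A convention for these notes, needed from here on: energies are given in electronic energy at ωB97M-V/def2-TZVP//B3LYP-D3(BJ)/def2-SVP in the gas phase, unless something else is named, and a barrier is counted from the complex of the two partners. Next, the height of the climb. Keeping the structures of the saddle point and of the minima on both sides as B3LYP-D3(BJ)/def2-SVP gave them, the barrier in electronic energy above the complex of the two partners in the gas phase is 19.0 kcal/mol at B3LYP-D3(BJ)/def2-SVP, 16.3 kcal/mol at PBE0-D3(BJ)/def2-SVP, 17.0 kcal/mol at PBE0-D3(BJ)/def2-TZVP, 21.8 kcal/mol at ωB97X-D/def2-TZVP and 21.7 kcal/mol at ωB97M-V/def2-TZVP. The blind forecast of 22.0 kcal/mol for the barrier in electronic energy above the complex of the two partners at ωB97M-V/def2-TZVP//B3LYP-D3(BJ)/def2-SVP in the gas phase came out 0.3 kcal/mol too high, which counts as a hit.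

Across the whole path, the two minima are separated by a reaction energy in electronic energy between the minima at the two ends of the path at ωB97M-V/def2-TZVP//B3LYP-D3(BJ)/def2-SVP in the gas phase that comes to -21.7 kcal/mol.

What goes into the climb? The saddle point asks for 35.5 kcal/mol of electronic energy to distort partner A into its transition-state shape at B3LYP-D3(BJ)/def2-SVP in the gas phase. Partner B needs 9.4 kcal/mol of electronic energy to distort partner B into its transition-state shape at B3LYP-D3(BJ)/def2-SVP in the gas phase. Set against these stands an electronic interaction energy of -37.9 kcal/mol between the two distorted partners at the transition state at B3LYP-D3(BJ)/def2-SVP in the gas phase.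

Charge and orbitals come next, with a note on terms: the charges are IAO charges and the bond orders are of Wiberg's kind, in the IAO basis, at B3LYP-D3(BJ)/def2-SVP. Partner A has taken up 0.03 e of charge at the transition state, and partner B has given up 0.03 e of charge at the transition state. For the frontier orbitals, the gap from the HOMO of partner A to the LUMO of partner B at B3LYP-D3(BJ)/def2-SVP, 6.4 eV, and the gap from the HOMO of partner B to the LUMO of partner A at B3LYP-D3(BJ)/def2-SVP, 6.5 eV, are about the same.

Now the bonds.

Take the bond that H5 leaves. The computed path opens with an H5-N5 distance of 1.05 Å at the reactant end of the path and reaches an H5-N5 distance of 1.32 Å at the transition state. The forecast of 1.12 Å for H5-N5 came out 0.20 Å too short.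

On the boron side, the path opens with a B7-H7 distance of 1.23 Å at the reactant end of the path and reaches a B7-H7 distance of 1.33 Å at the transition state. The forecast of 1.38 Å for B7-H7 came out 0.05 Å too long, which counts as a hit.

The receiving atoms at the saddle point show an H5-N8 distance of 1.26 Å and an H7-C6 distance of 1.66 Å. The finished bonds stand at an H5-N8 distance of 1.02 Å at the product end of the path and an H7-C6 distance of 1.11 Å.

Bond orders add a second view of the same geometry. For the moving H5, the optimised structure has H5-N5 with a bond order of 0.43 at the transition state and H5-N8 with a bond order of 0.47. For the moving H7, it has B7-H7 with a bond order of 0.67 and H7-C6 with a bond order of 0.25. Between the heavy atoms, it has C6-N8 with a bond order of 1.47 and B7-N5 with a bond order of 0.94.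

How far has each bond come? H5-N5 stands at 46% of its change in bond order, and H5-N8 stands at 45% of its change in bond order. H5-N5 and H5-N8 are about equally far along at the transition state. On the path of H7, B7-H7 stands at 32% of its change in bond order at the transition state, and H7-C6 stands at 27% of its change in bond order. The forecast that the hydride would lead, with H5-N5 stretching less than B7-H7, does not hold: the proton is further along.

The motion over the saddle point comes next. Of the stretching of the four forming and breaking bonds in the imaginary mode, H5-N5 makes up 46%, and of the stretching of the four forming and breaking bonds in the imaginary mode, H5-N8 makes up 40%. For the other two bonds, of the stretching of the four forming and breaking bonds in the imaginary mode, B7-H7 makes up 5%, and of the stretching of the four forming and breaking bonds in the imaginary mode, H7-C6 makes up 9%.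

The saddle point carries a synchronicity of 0.86 at the transition state. The four forming and breaking bonds have made 38% of their change in bond order on average at the transition state. The blind forecast that the transition state would be central does not hold: this is an early transition state.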